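`COC(=O)[CH-:1][S@+:6](C)[CH2:8][C:2](C(F)(F)F)=[CH2:9]>>COC(=O)[C@H:1]([CH2:9][C:2](C(F)(F)F)=[CH2:8])[S:6]C`

`COC(=O)[CH-:1][S@@+:6](C)[CH2:8][C:2](OC)=[CH2:9]>>COC(=O)[C@@H:1]([CH2:9][C:2](OC)=[CH2:8])[S:6]C`

The two reactions shown share their class: either one, taken from left to right as drawn, is a [2,3]-sigmatropic rearrangement of an allylic sulfonium or ammonium ylide.

One swap separates the two drawings: the group on C2 is a trifluoromethyl group in the trifluoromethyl member and a methoxy group in the methoxy member. Left-hand side, both members: S6 carries a formal positive charge and holds a methyl group, C1 and C8. C1 carries the formal negative charge, one hydrogen and the methyl ester group. C8 is a methylene joined to C2, and C2 is double-bonded to the terminal carbon C9. Right-hand side, both members: no formal charges. S6 is a neutral thioether sulfur holding its methyl group and C1. C9 is now the methylene linking C1 to C2, and C8 is the terminal alkene carbon. New on the right is C9-C1; gone is C8-S6. C2-C8 rises to a double bond and C9-C2 drops to a single bond. The changed group sits on C2 on each side, an atom in both of those bonds, right next to C8 and C9. C9-C1 and C8-S6 do not touch C2: one carbon stands between C2 and S6 on the left, and one between C2 and C1 on the right.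

The structures of reactants and products were optimised once, in the gas phase, and both media use them; the level B3LYP-D3(BJ)/def2-SVP and electronic energy are common to the four reaction energies; reaction energies are ranked with their signs, the more negative being the lower, and not ranked at 1.0 kcal/mol or less apart; right-hand side less left-hand side, taken between the reactant and the product, each at its lowest located minimum: that is either member's reaction energy.

The trifluoromethyl member has a reaction energy of -37.5 kcal/mol in the gas phase, the methoxy member one of -38.5 kcal/mol; with a difference of 1.0 kcal/mol no lower member is named.

The trifluoromethyl member's reaction energy in a conductor-like polarizable continuum model of toluene amounts to -36.5 kcal/mol, the methoxy member's to -37.8 kcal/mol, so that the methoxy member lies 1.3 kcal/mol lower.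

On paper, the methoxy member's reaction forwards and the trifluoromethyl member's backwards add up to an exchange, whose energy is the methoxy member's reaction energy less the trifluoromethyl member's.

The trifluoromethyl member's reaction energy shifts by +1.0 kcal/mol between the gas phase and the conductor-like model of toluene; the methoxy member's shifts by +0.7 kcal/mol: the difference goes from -1.0 kcal/mol to -1.3 kcal/mol, a change of 0.3 kcal/mol.

From 41 reactions of this class 32 pairs were formed and counted: the median sizes are 0.7 kcal/mol for the shift of a reaction energy and 0.3 kcal/mol for the change of a difference; in eight pairs out of ten the change stays at 1.4 kcal/mol or less; a lower member is named in the gas phase in 12 pairs; in the conductor-like model of toluene that member stays lower in 12, gives way in none, and the call is too close in none; the pairs counted for the class include this pair.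

If a further pair from the class is to be judged, no correction is applied: the difference in the gas phase is taken over in the conductor-like model of toluene, and eight times out of ten that misses by 1.4 kcal/mol or less; of the 12 ranked pairs the ranking survives in 12; a difference changes by 0.3 kcal/mol in the median, a reaction energy on its own shifts by 0.7 kcal/mol: at least twice as much; whether the continuum model is right in itself, these counts do not say.

This pair: a change of 0.3 kcal/mol in the difference, within the 1.4 kcal/mol that covers eight pairs in ten; and a ranking is possible in the conductor-like model of toluene (the methoxy member lower) but not in the gas phase.

How often such an estimate holds was counted on some computed cases of the class; for further cases it may hold less often.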